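`N#CC[C:8]#[N+:5][S-:4].CC[C:7](C=O)=[CH2:6]>>CC[C@:7]1(C=O)[S:4][N:5]=[C:8](CC#N)[CH2:6]1`

`[CH:8]#[N+:5][S-:4].CC[C:7](C=O)=[CH2:6]>>CC[C@@:7]1(C=O)[S:4][N:5]=[CH:8][CH2:6]1`

The two reactions shown share their class: either one, taken from left to right as drawn, is a 1,3-dipolar cycloaddition of a nitrile sulfide to an alkene.

The cyanomethyl member and the hydrogen member differ at a single place: C8 carries a cyanomethyl group in the cyanomethyl member and a hydrogen atom in the hydrogen member. On the left-hand side of each reaction stand two molecules. One is the nitrile sulfide, a chain of C8, N5 and S4 with a triple bond C8-N5, a formal positive charge on N5 and a formal negative charge on S4. The other is the alkene, with a double bond C6-C7, where C6 is a methylene end and C7 bears a formyl group and an ethyl group. On the right-hand side of each reaction stands one molecule, a five-membered ring of C6, C7, S4, N5 and C8. The ring has two new bonds: C8-C6 forms, and S4-C7 forms. C6-C7 drops to a single bond. C8-N5 is a double bond on the right-hand side. No bond between these atoms is gone altogether, and the formal charges are gone. The changed group sits directly on C8, an atom whose bonds change: on the left-hand side at the carbon end of the chain, on the right-hand side on the ring carbon between C6 and N5. In the cyanomethyl member its methylene carbon is the atom bonded to C8, and its cyano group stands on that methylene carbon, one atom away from C8.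

The level B3LYP-D3(BJ)/def2-SVP and electronic energy are common to the four reaction energies; one definition serves both members: right-hand side less left-hand side, taken between the separate, relaxed molecules of the two sides; lower means more negative or less positive, and a lower member is named only where the two differ by more than 1.0 kcal/mol; the four numbers rest on the structures optimised in the gas phase.

In the gas phase the cyanomethyl member shows a reaction energy of -49.2 kcal/mol, the hydrogen member one of -44.1 kcal/mol; the difference comes to 5.1 kcal/mol, and the lower value belongs to the cyanomethyl member.

Taken in a conductor-like polarizable continuum model of acetonitrile, the reaction energy is -45.5 kcal/mol in the cyanomethyl member's case and -41.7 kcal/mol in the hydrogen member's: a difference of 3.8 kcal/mol, and the cyanomethyl member lies lower.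

Run the hydrogen member's reaction forwards and the cyanomethyl member's backwards, on paper: the energy of that exchange is the hydrogen member's reaction energy less the cyanomethyl member's.

The shifts from the gas phase to the conductor-like model of acetonitrile are +3.7 kcal/mol (the cyanomethyl member) and +2.4 kcal/mol (the hydrogen member); the difference was +5.1 kcal/mol and becomes +3.8 kcal/mol: a change of 1.3 kcal/mol.

In this class, where 1,131 pairs of 621 reactions are counted, by size, reaction energies shift by 2.7 kcal/mol in the median and differences change by 0.8 kcal/mol; eight in ten differences change by no more than 1.6 kcal/mol; for the 879 pairs that can be ranked in the gas phase, the ranking in the conductor-like model of acetonitrile is the same in 811, reversed in 2 and too close to call in 66; this pair is part of that count.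

In the case of one more pair from this class, take the difference in the conductor-like model of acetonitrile to be its value in the gas phase: within 1.6 kcal/mol of that value eight times out of ten; the ranking is kept in 811 of 879 ranked pairs; for a single reaction energy the median shift is 2.7 kcal/mol, two times the difference's 0.8 kcal/mol or more; the counts compare one setting with the other and give no verdict on the continuum model.

This pair: a change of 1.3 kcal/mol in the difference, within the 1.6 kcal/mol that covers eight pairs in ten; in the gas phase as in the conductor-like model of acetonitrile, the lower reaction energy belongs to the cyanomethyl member.

How often such an estimate holds was counted on some computed cases of the class; for further cases it may hold less often.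

On the same geometries the more reliable ωB97M-V/def2-TZVP gives gas-phase reaction energies of -57.4 kcal/mol for the cyanomethyl member and -51.0 kcal/mol for the hydrogen member.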